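A: Take the drawing. `c1cc2c(cc1)-c1c([C@:1]32[N:2]([CH2:3]CC3)[C:6]([NH:7][c:4]2ccccc2)=[O:5])n2ccnc2c(O)n1`

B: The hydroxy group sits on a pyrazine ring fused to an imidazole ring. That pyrazine ring is bonded to a benzene ring, and both rings are bonded to C1, the spiro carbon, which completes a carbocycle. C1 also belongs to a pyrrolidine ring that contains N2 and C3. N2 carries C6, C6 bears O5 and N7, and N7 holds the phenyl ring through C4. The moving part is C6-N2, the bond from the pyrrolidine nitrogen to the carbonyl carbon. What happens here is a rotation around the bond from carbon to nitrogen of a urea.

A: What produced the numbers?

B: A neural network potential named OrbMol v2 provided both energies and geometries.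

A: First the forecast, made blind from the drawing.

B: The forecaster began at N2, a fully substituted nitrogen carrying the methylene C3 and the crowded spiro carbon C1, and reasoned that its lone pair was delocalised into the carbonyl, which gave C6-N2 partial double character. N7 shared that donation into C6 while losing part of its own lone pair to the phenyl ring, and the forecaster settled on a modest urea-type barrier rather than a full amide one. Crowding at C1 was thought to distort the first minimum and trim the barrier further, as twisting relieved strain. In the first minimum the forecaster pictured C1 on the side of N7, its rings pressing on the hydrogen of N7 with only a weak contact to the aromatic face in return. In the second minimum C1 faced the smaller O5 and C3 faced N7, and O5 could accept weak contacts from nearby aromatic or imidazole hydrogens, which made that form look somewhat more stable. At the saddle point the forecaster saw the lone pair of N2 out of conjugation and N2 pyramidalised, and took C6-N2 to stretch.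

A: Now the calculation.

B: Gas-phase electronic energy is meant, measured from the starting form.

A: It gives a 12.9 kcal/mol barrier and 8.3 kcal/mol for the reverse step.

B: The path began from one initial conformer.

A: The second minimum sits 4.6 kcal/mol above the first.

B: The forecast of 11.0 kcal/mol for the barrier turned out 1.9 kcal/mol too low. The guess for end minus start, -2.0 kcal/mol, was 6.6 kcal/mol too low.

A: Where do the groups go?

B: In the first minimum C3 stands on the side of O5, and in the second minimum C1 does. At the transition state the dihedral angle O5-C6-N2-C3 comes to 80°; it is about 5° in the first minimum and about -175° in the second minimum. In the first minimum the dihedral angle O5-C6-N2-C1 is about -145°, at the saddle point -55°, in the second minimum about 0°. At the transition state C3 and C1 straddle the carbonyl plane and lean toward O5.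

A: And the axis?

B: C6-N2 runs from 1.38 Å through 1.43 Å at the saddle point to 1.38 Å. The guess for the axis at the saddle point, 1.45 Å, proved 0.02 Å too long. The angle sum at N2 goes from 354° in the first minimum to about 345° at the transition state and to 360° in the second minimum. At the transition state C6-O5 stands at 1.21 Å; it is 1.22 Å in the first minimum and 1.22 Å in the second minimum.

A: And N7?

B: A turn about C6-N7 comes with the motion. The twist about C6-N7 (zero when flat) moves from about 40° through about 5° at the transition state to about 0°.

A: What stands behind the energies?

B: The potential was built to copy ωB97M-V with def2-TZVPD.

A: What stayed outside the calculation?

B: Only one of the two paths over the top was calculated.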